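The forecaster could see the structures, the bonds that change, the level and the medium. It could see no number from the calculation. The reaction as drawn is `C[N+:9](C)([C@@H:5](CCC1CC1)[CH3:8])[O-:6]>>C1CC1CC[CH:5]=[CH2:8].C[N:9](C)[OH:6]`.

As drawn, from left to right, this step is a Cope elimination.

In the reactant, N9 bears two methyl groups, O6 and C5, with a formal positive charge on N9 and a formal negative charge on O6. C5 bears the methyl carbon C8, which carries H8, and a chain of two methylene groups that ends in a cyclopropane ring. Across the arrow, H8-O6 forms, H8-C8 and C5-N9 break, and C8-C5 rises to a double bond.

How high should the climb be? The forecaster reasoned that O6 would act as a strongly basic site and reach for H8. It thought that C5-N9 would be a weak bond because it was already charged. It judged that the terminal alkene would gain nothing from conjugation or further substitution. It expected the chain on C5 to be a spectator. The forecaster concluded that the basic oxygen and the weak bond would keep the barrier down, and that the plain alkene would give it no further help.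

Where should H8 stand at the top? The forecaster pictured H8 roughly midway between C8 and O6. It reasoned that the strong base would draw H8 somewhat nearer to O6 than to C8. It expected the bond orders to stand near the middle of their change. That should place the transition state in the central region of the path.

Energies come next, and unless something else is named, an energy here is an electronic energy at PBE0-D3(BJ)/def2-TZVP on geometries from B3LYP-D3(BJ)/def2-SVP in the gas phase and a barrier is counted from the minimum at the reactant end of the path. The step carries a reaction energy that comes to 3.9 kcal/mol in electronic energy between the minima at the two ends of the path at PBE0-D3(BJ)/def2-TZVP//B3LYP-D3(BJ)/def2-SVP in the gas phase. The calculation gives a barrier of 22.1 kcal/mol in electronic energy above the minimum at the reactant end of the path at PBE0-D3(BJ)/def2-TZVP//B3LYP-D3(BJ)/def2-SVP in the gas phase. The blind forecast of 30.0 kcal/mol for the barrier in electronic energy above the minimum at the reactant end of the path at PBE0-D3(BJ)/def2-TZVP//B3LYP-D3(BJ)/def2-SVP in the gas phase was 7.9 kcal/mol too high.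

The position of H8 is the next question. On the carbon side the optimised path starts from an H8-C8 distance of 1.10 Å at the reactant end of the path and arrives at an H8-C8 distance of 1.33 Å at the transition state. The forecast of 1.35 Å for H8-C8 was 0.02 Å too long, which counts as a hit. On the oxygen side the path has an H8-O6 distance of 0.97 Å at the product end of the path, and it passes through an H8-O6 distance of 1.28 Å at the transition state on the way. The forecast of 1.25 Å for H8-O6 was 0.03 Å too short, which counts as a hit.

What of the bond to nitrogen? Its path starts from a C5-N9 distance of 1.55 Å at the reactant end of the path and arrives at a C5-N9 distance of 2.13 Å at the transition state. The structure there shows an angle H8-C8-C5-N9 of -1° at the transition state.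

How has the charge moved? Here the charges are IAO charges and the bond orders are of Wiberg's kind, in the IAO basis, at B3LYP-D3(BJ)/def2-SVP. The oxygen carries a charge of -0.71 e on O6 at the reactant end of the path and then a charge of -0.50 e on O6 at the transition state. The nitrogen carries a charge of 0.28 e on N9 at the reactant end of the path and then a charge of 0.10 e on N9 at the transition state. The migrating hydrogen carries a charge of 0.17 e on H8 at the reactant end of the path and then a charge of 0.24 e on H8 at the transition state.

How far have the bonds come? The two bonds to hydrogen show a bond order of 0.49 for H8-C8 and a bond order of 0.40 for H8-O6. The two bonds between the heavy atoms show a bond order of 0.38 for C5-N9 and a bond order of 1.35 for C8-C5. Measured against the whole path, H8-C8 stands at 49% of its change in bond order, and H8-O6 stands at 48% of its change in bond order. At the transition state, H8-C8 and H8-O6 are about equally far along. For the bond to nitrogen, C5-N9 stands at 57% of its change in bond order at the transition state. The three forming and breaking bonds have made 51% of their change in bond order on average.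

Concerning the place on the path, the blind forecast that the transition state would be central holds: the saddle point is central.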